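The case discussed here is the step `OC1O[CH:9](O)[C:8]1(O)[OH:1]>>OC(O[CH2:9]O)[C:8](O)=[O:1]`.

This step is classed by the bonds that change in it: a carbon-hydrogen bond forms, a carbon-carbon bond breaks, a hydrogen-oxygen bond breaks and a carbon-oxygen single bond becomes a double bond; the other members are steps that start from one molecule, taken from two public data sets and computed anew, that share this pattern. Membership goes by the changing bonds and by which of them share an atom, not by what else the molecule bears; the largest member has 10 non-hydrogen atoms.

C9-H1 forms. O1-H1 breaks. C9-C8 breaks. C8-O1 rises to a double bond. The reactant is a saturated four-membered ring of three carbon atoms and one oxygen atom, and it carries four hydroxyl groups. C8 and C9 are neighbours in that ring. C8 bears two of the hydroxyl groups, and O1 with H1 is one of them; the other ring neighbour of C8 is the unlabelled carbon, which bears a hydroxyl group and a hydrogen. C9 bears one hydroxyl group and one hydrogen, and its other ring neighbour is the ring oxygen. H1 starts on O1, an oxygen attached to C8, and its destination is C9, the adjacent ring carbon. At the saddle point, C9, C8, O1 and H1 form a ring of four atoms. The product is open-chain. In it C8 is the carbon of a carboxylic acid group, with O1 as the doubly bonded oxygen, and C9 bears two hydrogens, its hydroxyl group and the oxygen that was in the ring, which now links C9 to the unlabelled carbon.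

Measured from the minimum at the reactant end of the path, the two barriers share one level, B3LYP-D3(BJ)/def2-SVP, which also gave geometries and harmonic frequencies; the gas counts as ideal, 1 atm, 298.15 K; in this class one molecule passes through the saddle point. A Gibbs free energy of activation adds to the electronic barrier the changes in zero-point energy, thermal enthalpy and, times minus the temperature, entropy. A correction of -3.4 kcal/mol leads from this step's barrier of 65.0 kcal/mol in electronic energy to 61.6 kcal/mol in free energy. Counted over 191 of the class's steps, the correction has a median of -5.2 kcal/mol; the middle four fifths reach from -6.4 kcal/mol to -3.9 kcal/mol; the step told here lies over that range. On a further step of the class take 5.2 kcal/mol off the electronic barrier and keep a margin of 1.3 kcal/mol: that held in at least four of five counted steps. Here: 59.8 kcal/mol with the median correction, 61.6 kcal/mol by the calculation: 1.8 kcal/mol apart, outside the margin.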